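Look first at the single bond between two aromatic rings, the part that moves in every molecule below. The step, each time, is a biaryl-type turn through the plane. You watch one ring swing past its partner, and the bond between them serves as the axis. Behind the structures and energies stands OrbMol v2, a neural network potential. Now take the drawings in turn, and at each one ask what sits on the axis and what stands beside it.

Here is compound P: `[n:6]1(nn[cH:9][c:1]1-[c:2]1[cH:8]cnc2cccc[c:5]21)[C@@H:3]1[C@H](O[C@H](C1)n1c(=O)[nH]c(c(C)c1)=O)CO` Its C1-C2 bond joins a triazole ring to a quinoline ring system. What flanks that bond? Next to the axis of compound P, C5 belongs to a fused ring, C8 bears a hydrogen, N6 bears a branched alkyl carbon and C9 bears a hydrogen. That alkyl carbon is C3, a member of an oxolane ring that also holds a thymine base and a hydroxymethyl arm. At the saddle point N6 of compound P faces C8 and C9 faces C5. The twist about C1-C2 of compound P goes from about 60° at the start to 3° at the transition state and to about 70° at the end. Where N6 of compound P passes C8, the nearest approach is H3···H8 at 1.73 Å. H3 is the hydrogen on C3. The group joined through C3-N6 of compound P turns as well.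

Next comes compound Q: `C1(c2[cH:11][c:10]([c:16]3ccc(=O)n(c3c2)-c2c(Cl)cccc2Cl)-[c:12]2[cH:14]cc(c[c:13]2[F:17])F)CCN(CC1)C(C)(C)C` The C12-C10 bond carries a difluorophenyl ring on a quinolinone core, whose ring nitrogen holds a dichlorophenyl group and whose far edge holds a piperidine ring with a tert-butyl group on its nitrogen. And what stands beside this axis? Around C12-C10 of compound Q, C14 bears a hydrogen, C13 bears a fluorine, C11 bears a hydrogen and C16 belongs to a fused ring. At the transition state C13 of compound Q faces C11 and C14 faces C16. The angle between the two ring planes of compound Q moves from about 65° through 12° at the saddle to about 65°. At the saddle point, where C13 of compound Q meets C11, F17···H11 is down to 1.96 Å.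

Last, you have compound R: `c1c(N2C[C@H](CO)OC2=O)c[c:25](F)[c:23]([cH:22]1)-[c:19]1[c:18]2c(cc[cH:20]1)NC(C[O:21]2)=O` The C19-C23 bond links a benzoxazinone to a fluorophenyl ring, and that ring carries an oxazolidinone with a hydroxymethyl arm. O21 belongs to the fused ring and sits directly on C18. Around C19-C23 of compound R, C20 bears a hydrogen, C18 belongs to a fused ring, C22 bears a hydrogen and C25 bears a fluorine. In the flat form of compound R C18 lines up with C22, and C20 with C25. The angle between the two ring planes of compound R reads 1° at the saddle point, against about 50° at the start and about 50° at the end. On the edge where C18 of compound R faces C22, the closest contact at the saddle point is O21···H22 at 2.00 Å.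

How do the barriers rank? Hold your own order in mind from the drawings, then read on. Gas-phase electronic energy is meant, measured from the first minimum. You read a saddle point 12.0 kcal/mol above the start for compound P and a saddle point 17.4 kcal/mol above the start for compound Q. The last drawing gives a 6.6 kcal/mol barrier for compound R. A single starting conformer stands behind each barrier. And where does each turn finish? The end of compound P lies at 0.3 kcal/mol against the start, which counts as level. The end of compound Q lies at 0.1 kcal/mol against the start, which counts as level. The end of compound R lies at 0.5 kcal/mol against the start, which counts as level. Each molecule has one located saddle point here, and more may exist. Now set the barriers side by side. Ranked by rising barrier: compound R, compound P, compound Q. Look back at the drawings before you compare them, for each carries its own rings and its own neighbours at the axis. These are different molecules, so a gap in barrier need not come from the axis alone. One last word concerns where these energies come from. The potential approximates ωB97M-V in def2-TZVPD.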